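The forecaster could see the structures, the bonds that change, the level, the medium and what was asked; it could see no number of the calculation. The step, as drawn, is `CC(C)Oc1cc[c:4]([O:1][CH2:3][CH:7]=[CH2:6])[cH:5][cH:10]1>>CC(C)OC1=[CH:10][C@H:5]([CH2:6][CH:7]=[CH2:3])[C:4](=[O:1])C=C1`.

As drawn, from left to right, this step is a Claisen-type [3,3]-sigmatropic rearrangement of an allyl vinyl or allyl aryl ether, sulfide or amine.

What do the structures show? On the left, C4 is a ring carbon and carries O1, which leads through C3 to C7 and C6 of the allyl chain. C5 is the ring carbon next to C4, and the isopropoxy group stands para to O1. Reading across to the right, C5-C6 forms and O1-C3 breaks. C4-O1 rises to a double bond, C3-C7 rises to a double bond and C7-C6 drops to a single bond.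

How high should the barrier be? The forecaster reasoned that the loss of the ring's aromatic character would be the main cost. It expected the isopropoxy group to give at most a small electronic push. It reasoned that the boat arrangement should add a further penalty through eclipsing and poorer overlap. From these costs the forecaster inferred a figure for the barrier.

What should the transition state look like? The forecaster pictured O1-C3 stretched and C5-C6 still long, and it guessed a length for each. The forecaster reasoned that bond making and bond breaking should have advanced evenly, so the transition state should sit centrally along the path.

What stands at the top of the path in the calculation? The optimised structure has a single imaginary frequency of 322i cm-1, and along the path the bonds change in one stage.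

How long are the two bonds there? Starting from O1-C3 measuring 1.42 Å at the reactant end of the path, the breaking bond reaches O1-C3 measuring 2.22 Å at the transition state. The forecast of 1.98 Å for O1-C3 is 0.24 Å shorter than the calculated value. The new bond ends as C5-C6 measuring 1.57 Å at the product end of the path, and the saddle point has C5-C6 measuring 2.31 Å at the transition state. The forecast of 2.35 Å for C5-C6 is 0.04 Å longer than the calculated value and counts as a hit.

Charges are IAO charges and bond orders are Wiberg bond orders in the IAO basis, at B3LYP-D3(BJ)/def2-SVP. How far have the bonds come at the saddle point? The structure shows C5-C6 with a bond order of 0.32 at the transition state and O1-C3 with a bond order of 0.24. C5-C6 stands at 34% of its change in bond order, and O1-C3 stands at 75% of its change in bond order. The two forming and breaking bonds have made 54% of their change in bond order on average. The blind forecast that the transition state would be central holds: this is a central transition state. Along the path C5-C6 lags behind O1-C3, with a synchronicity of 0.63 at the transition state. Bond making and bond breaking have thus advanced less evenly than the forecaster guessed.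

What happens on the atoms of the breaking bond? O1 starts with a charge of -0.34 e on O1 at the reactant end of the path and comes to a charge of -0.46 e on O1 at the transition state. C3 starts with a charge of -0.04 e on C3 at the reactant end of the path and comes to a charge of -0.17 e on C3 at the transition state.

What does all this cost in energy? The setting, unless another is named: electronic energy, ωB97M-V/def2-TZVP//B3LYP-D3(BJ)/def2-SVP, the gas phase, with a barrier measured from the minimum at the reactant end of the path. This step's numbers are for its boat transition state, which lies above the chair. The step as a whole comes with a reaction energy of 7.5 kcal/mol in electronic energy between the minima at the two ends of the path at ωB97M-V/def2-TZVP//B3LYP-D3(BJ)/def2-SVP in the gas phase. The saddle point calls for a 43.4 kcal/mol barrier in electronic energy above the minimum at the reactant end of the path at ωB97M-V/def2-TZVP//B3LYP-D3(BJ)/def2-SVP in the gas phase. The blind forecast of 38.0 kcal/mol for the barrier in electronic energy above the minimum at the reactant end of the path at ωB97M-V/def2-TZVP//B3LYP-D3(BJ)/def2-SVP in the gas phase lies 5.4 kcal/mol under the calculated value.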